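Notes to self, reactant end of the path: `O=[C:3]1[CH2:5][CH:4]=[CH:7][C@@H:6](c2ccccn2)[O:1]1`. Count the ring by walking it: O1, C3, C5, C4, C7, C6 and back to O1, so six ring atoms. C3 is the carbonyl carbon, with its exocyclic oxygen, and it is bonded to the ring oxygen O1 on one side and to C5 on the other. C5 is a methylene group. C4 and C7 are joined by the one double bond of the ring. C6 carries one hydrogen and the pyridine ring, attached through the carbon next to the pyridine nitrogen, and C6 closes the six-membered ring through O1.

As drawn, from left to right, this step is a retro-hetero-Diels-Alder loss of carbon dioxide from a 3,6-dihydro-2-pyranone to a diene.

Now read the drawn product side, `O=[C:3]=[O:1]` and `[CH2:5]=[CH:4]/[CH:7]=[CH:6]\c1ccccn1`. Two ring bonds must break: C5-C3 and C6-O1. No new bond between separate atoms forms, and every other change is one of bond order. O1-C3 rises to a double bond, and O1 ends up as one of the two oxygens of carbon dioxide, next to the old carbonyl oxygen. In the other fragment, C5-C4 rises to a double bond, C7-C6 rises to a double bond, and C4-C7 drops to a single bond. The chain C5, C4, C7, C6 stays linked, and the pyridine ring stays on C6.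

Open points for this step. How high is the barrier? Where along the path does the transition state lie? Do C5-C3 and C6-O1 change together or one after the other? And how much of each bond is left on the product side of the saddle point?

Convention for tracking the bonds: by bond order is meant the Wiberg bond order in the IAO basis, by charge the IAO charge. For the energies, energies are given in electronic energy at B3LYP-D3(BJ)/def2-SVP in the gas phase, unless something else is named, and a barrier is counted from the minimum at the reactant end of the path.

What to look at along the path is the pair of ring bonds that break, C5-C3 beside C6-O1. In the calculation, at 50% of the stretch of the path in which the bonds change the electronic energy at B3LYP-D3(BJ)/def2-SVP in the gas phase is 39.1 kcal/mol above the minimum at the reactant end of the path, with C5-C3 at 1.68 Å (bond order 0.74), C6-O1 at 2.20 Å (0.32).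

Next, the saddle point itself. The transition state comes at 56% of the stretch of the path in which the bonds change, and judged by how far the bond changes have come, the transition state is central.

How high does that put it? The calculation gives a barrier in electronic energy above the minimum at the reactant end of the path at B3LYP-D3(BJ)/def2-SVP in the gas phase that comes to 39.8 kcal/mol. Right beside it stands a barrier in electronic energy above the minimum at the reactant end of the path at ωB97M-V/def2-TZVP//B3LYP-D3(BJ)/def2-SVP in the gas phase that comes to 48.4 kcal/mol.

Now the sequence of the two ring bonds. Along the path C6-O1 changes before C5-C3. In numbers, C6-O1 reaches half of its change at 40% of the stretch of the path in which the bonds change, and C5-C3 reaches half of its change at 65% of that stretch. At the transition state, C6-O1 is further along than C5-C3.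

Does the path pause anywhere, with one ring bond gone and the other still in place? The path has a single stage.

One more look at the same pair, C5-C3 and C6-O1, this time on the product side of the saddle point. On the computed path, at 96% of the stretch of the path in which the bonds change the electronic energy at B3LYP-D3(BJ)/def2-SVP in the gas phase is 20.5 kcal/mol above the minimum at the reactant end of the path, with C5-C3 at 2.29 Å (bond order 0.11), C6-O1 at 2.51 Å (0.02).

At 96% of that stretch the path is not yet at its end: the energy there lies 22.7 kcal/mol above the minimum at the product end of the path. The step has a reaction energy of -2.2 kcal/mol in electronic energy between the minima at the two ends of the path at B3LYP-D3(BJ)/def2-SVP in the gas phase. On the same geometries ωB97M-V/def2-TZVP gives this step a reaction energy of +2.9 kcal/mol. Whether the step is uphill or downhill therefore depends on the level.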